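A: Look at `C=[CH:7][C:2](=[O:6])[C:4](O)=[C:9](N)N>>C=[CH:7][C:9](N)(N)[C:4](O)=[C:2]=[O:6]` and then at `C/[C:12](N)=[CH:1]/C[CH:3]=O>>C[CH:12](N)[CH:1]1C[C:3]1=O`; call them the first reaction and the second reaction.
B: Start with the first reaction, and name the groups on C2, C4 and C9.
A: What goes in is `C=[CH:7][C:2](=[O:6])[C:4](O)=[C:9](N)N`. C2 is a ketone carbon, doubly bonded to O6. On one side it carries a vinyl group through C7, on the other it is joined to C4. C4 bears a hydroxyl group and is doubly bonded to C9, and C9 carries two amino groups.
B: Then the vinyl group is what moves. Name the bonds at C7.
A: C2-C7 breaks and C9-C7 forms, and the vinyl group arrives at C9 with its own double bond untouched. C4-C9 drops to a single bond. C4-C2 rises to a double bond. O6 is doubly bonded to C2 in both drawings.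
B: Describe the product around C2.
A: `C=[CH:7][C:9](N)(N)[C:4](O)=[C:2]=[O:6]` is a ketene: C4, C2 and O6 stand in a row, with two double bonds meeting at C2. C9 is now a saturated carbon with four single bonds, to C7, to C4 and to the two nitrogen atoms. The hydroxyl group is still on C4.
B: C7 leaves C2 and lands on C9, with C4 between them. Say which atoms close the ring at the saddle point.
A: C7, C2, C4 and C9 form a ring of four there, and O6 lies outside it. The hydrogen atoms sit elsewhere: three on the vinyl carbons, one on the oxygen of the hydroxyl group, four on the two nitrogen atoms, and each keeps its partner. All barriers here stand at ωB97M-V/def2-TZVP on geometries from B3LYP-D3(BJ)/def2-SVP in the gas phase; each barrier is counted from the minimum at the reactant end of the path. Temperature 298.15 K; zero-point and thermal terms from a frequency calculation at B3LYP-D3(BJ)/def2-SVP. For the first reaction, in kcal/mol: 72.1 in electronic energy, 69.1 with zero-point energy, 69.4 as an enthalpy, 68.8 as a free energy (harmonic, 1 atm), 68.9 as a free energy (low modes after Grimme, 1 M).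
B: Now the second reaction, from the aldehyde group at C3.
A: What goes in is `C/[C:12](N)=[CH:1]/C[CH:3]=O`. C3 is the aldehyde carbon and H3 is the hydrogen on it. A methylene group links C3 to C1. C1 is doubly bonded to C12, which bears a methyl group and an amino group. The hydrogen atoms: three on the methyl group, two on nitrogen, one on C1, two on the methylene carbon, and H3 on C3.
B: Follow H3.
A: C3-H3 breaks and C12-H3 forms: the hydrogen goes from one carbon to another. C3-C1 forms, and C12-C1 drops to a single bond.
B: C3-C1 closes a ring with the methylene carbon. Describe it.
A: `C[CH:12](N)[CH:1]1C[C:3]1=O` is a cyclopropanone. Its ring has three members, C1, the methylene carbon and C3, and the carbonyl oxygen is still on C3. C12 is attached to that ring, a saturated carbon with the methyl group, the amino group, the former H3 and C1 around it.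
B: List the atoms of the ring at the saddle point, H3 included.
A: C12, C1, C3 and H3, a ring of four. From electronic energy to free energy, the second reaction's barrier in kcal/mol reads 71.5 (electronic energy), 69.0 (zero-point energy added), 68.1 (enthalpy), 70.8 (free energy, harmonic, 1 atm), 70.1 (free energy, low modes after Grimme, 1 M). From 1 atm to 1 M neither free-energy barrier moves: in each reaction one species becomes one saddle point. What is left of the last step once the standard state is set aside, +0.1 in the first reaction and -0.7 kcal/mol in the second, is the low modes' treatment after Grimme.
B: Set the two drawings side by side, starting from the carbonyl groups.
A: Each molecule has a carbonyl carbon that gives up one substituent to the remote end of a carbon-carbon double bond bearing nitrogen. In the first reaction the substituent is a vinyl carbon, and the carbonyl carbon ends in a ketene. In the second reaction it is a hydrogen, and the carbonyl carbon ends in a three-membered ring. One bond forms and one breaks in the first reaction; two form and one breaks in the second reaction. Each saddle point has a ring of four. The molecules differ in much else: a hydroxyl group and two amino groups here, a methyl group, a methylene group and one amino group there. Concerning what the changing bonds end at, one or more of the bonds that form or break in the second reaction end at a hydrogen atom, in the first reaction none does; both start from one molecule and end as one.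
B: Go on with the vinyl group and the aldehyde hydrogen, one beside the other.
A: With the vinyl group moving in one and the aldehyde hydrogen in the other, in electronic energy the two barriers lie within 1.0 kcal/mol of each other; in free energy (low modes after Grimme, 1 M) the second reaction's is the higher by 1.2 kcal/mol.
B: Place the shift of C7 among other rearrangements with a ring of four.
A: Among the 2,894 reactions from one molecule with no hydrogen among the atoms whose bonds form or break, whose changing bonds close a ring of four, the zero-point step has a median of -1.9 and its first and last tenth at -3.3 and -0.8 kcal/mol: the first reaction's, -3.0 kcal/mol, lies between these two tenths. For the carbon-to-carbon move of H3, the second reaction's zero-point step, -2.5 kcal/mol, lies above the last tenth of the 830 reactions from one molecule, where a hydrogen goes from carbon to carbon: median -3.7, first and last tenth -5.2 and -2.7 kcal/mol.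
B: Put the vinyl group and the aldehyde hydrogen next to each other again.
A: Taking the two migrations in turn, zero-point energy shifts the first reaction's barrier by -3.0 and the second's by -2.5 kcal/mol: the two steps are about the same. On the side of the bonds to hydrogen, above 2,500 cm-1 the first reaction has eight modes in the reactant and eight at the saddle point, the second nine and eight; in both the first count equals the number of bonds to hydrogen atoms. C3-H3 breaks in the second reaction, and the modes above 2,500 cm-1 move the first reaction's barrier by +0.1 and the second's by -3.8 kcal/mol: the second reaction's part is the lower by 3.9 kcal/mol; all other modes together move the first's by -3.1 and the second's by +1.3 kcal/mol. Looking beyond these two molecules, in 79 of 100 pairs of this kind the zero-point step is the lower where a hydrogen is among the atoms whose bonds form or break; in this pair the two steps are about the same.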